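Bonds to make and break, by label, from `[H]/N=[C:3](\[C:4]#C)[NH:1][C:2](C)=O>>C#[C:4][C:2](C)=O.N=[C:3]=[NH:1]`: C2-C4 is the new bond, C3-C4 and N1-C2 break. A carbon-carbon bond forms, a carbon-carbon bond breaks, a carbon-nitrogen bond breaks and a carbon-nitrogen single bond becomes a double bond: this pattern the step shares with the other members of its class, steps that start from one molecule, all from two public data sets, all recomputed alike. The sorting looks at the changing bonds and at which of them share an atom, at nothing beyond in the molecule; the members hold up to 10 non-hydrogen atoms.

The reactant is one open-chain molecule, an acylated amidine. C3 is the amidine carbon: it carries an imine nitrogen with its hydrogen, the ethynyl group through C4, and N1. N1 is an amide nitrogen with one hydrogen, bonded to C3 on one side and to the acetyl carbon C2 on the other. C2 bears a methyl group and the carbonyl oxygen. C4 is the inner alkyne carbon, triply bonded to the terminal carbon, which has a hydrogen of its own. At the saddle point the reacting atoms N1, C2, C4 and C3 form a ring of four atoms. Two molecules come out. One is methyl ethynyl ketone, where C2 now bears C4 in place of N1. The other is carbodiimide: N1-C3 rises to a double bond, and C3, stripped of C4, bears its two nitrogens and nothing else, each doubly bonded.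

Geometries from B3LYP-D3(BJ)/def2-SVP; on them electronic energies in the gas phase, barriers from the minimum at the reactant end of the path. +2.6 kcal/mol: by so much this step's barrier moves from B3LYP-D3(BJ)/def2-SVP, 80.5 kcal/mol, to ωB97M-V/def2-TZVP, 83.1 kcal/mol. Eight of ten of the 162 steps of its class computed alike show a move between -2.4 kcal/mol and +4.5 kcal/mol, with a median of +2.0 kcal/mol: this step lies inside that span. The class moves by +2.0 kcal/mol in the median, by less than its allowance; on a single step the median may help or not; for a next step of this class computed alike, add the class's median to its barrier at B3LYP-D3(BJ)/def2-SVP and allow 4.4 kcal/mol either way for the barrier at ωB97M-V/def2-TZVP: the sum lay that near in eight of ten or more of the steps counted. For this step the sum of 80.5 kcal/mol and the median is 82.5 kcal/mol; the barrier at ωB97M-V/def2-TZVP is 83.1 kcal/mol, 0.6 kcal/mol away, within the allowance; without the median the distance is 2.6 kcal/mol. The 162 steps counted include this step.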